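`[CuH:4]<-1<-2(<-[CH2:2]=[CH:1]2COC(C2=C(C)NC(C)=C([C@@H]2c2c(C)ccs2)C(OCC)=O)=O)<-[P:5](C)(C)CCC[P]1(C)C`

A: Our organic partner is an allyl ester of a dihydropyridine, and its alkene, C1 and C2, sits side-on at Cu4: `[CuH:4]<-1<-2(<-[CH2:2]=[CH:1]2COC(C2=C(C)NC(C)=C([C@@H]2c2c(C)ccs2)C(OCC)=O)=O)<-[P:5](C)(C)CCC[P]1(C)C>>[Cu:4]<-1([C@H:1](COC(C2[C@H](C(=C(NC=2C)C)C(OCC)=O)c2sccc2C)=O)[CH3:2])<-[P:5](CCC[P]1(C)C)(C)C`

B: What hangs on that alkene?

A: C2 is the terminal methylene carbon, and C1 carries the methylene group leading to the ester oxygen. The dihydropyridine ring also bears an ethyl ester, two methyl groups and a methylthiophene.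

B: What else sits on the metal?

A: In the starting complex Cu4 carries bis(dimethylphosphino)propane. Both phosphorus atoms, P5 among them, are bonded to Cu4, and H4 is bonded there as well.

B: And the event itself?

A: What happens here is the shift of a hydride from copper to the end carbon of a bound alkene.

B: Which contacts change?

A: In the drawing C2-H4 forms while Cu4-H4 and Cu4-C2 break. The drawing ends with C2 as a methyl group on C1, and C1 bonded to Cu4.

B: Good. What was the method?

A: Both geometries and energies were taken from a neural network potential named OrbMol v2; OrbMol v2 was fitted to ωB97M-V/def2-TZVPD, and a small network taught at this level on like steps corrected energies and geometries alike.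

B: Does the addition also run the opposite way?

A: The direction of addition was set by the drawing and not found by the calculation, and the direction with Cu4 on C2 is not told here.

B: Was the ethyl ester or the thiophene tried instead?

A: No other reactive group of the molecule was tried.

B: And the spin state?

A: All three points were computed with paired spins, as a singlet. The remaining steps of the cycle were not computed.

B: How is H4 held on the metal?

A: Cu4-H4 is 1.59 Å at the start and 1.62 Å at the transition state.

B: How far along is its new contact?

A: At the transition state C2-H4 is 1.67 Å, at the end 1.10 Å.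

B: And the carbon's hold on copper?

A: At the transition state Cu4-C2 comes to 2.08 Å; it is 2.13 Å at the start and 2.98 Å at the end. At the end Cu4-C1 reads 2.00 Å.

B: What does the alkene do meanwhile?

A: C1-C2 is 1.36 Å at the start, 1.43 Å at the saddle point and 1.53 Å at the end.

B: And the phosphine?

A: At the transition state Cu4-P5 is 2.26 Å, at the end 2.33 Å.

B: Now the energies.

A: Energies are gas-phase electronic energy, counted from the first minimum. The path passes through a saddle point 8.4 kcal/mol above the start. The path was followed from a single starting conformer. The step ends 18.2 kcal/mol below its start, which leaves 26.6 kcal/mol for the reverse step.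

B: Is the moving hydrogen accounted for in those figures?

A: Electronic energies contain no zero-point energy, while a hydrogen moves in this step.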